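The question: for the step `O=C(C[N+:5]([B-:7](F)(F)[CH2:2][CH:3]=[CH2:4])=[CH2:9])C(F)(F)F>>O=C(C[N:5]([B:7](F)F)[CH2:9][CH2:4][CH:3]=[CH2:2])C(F)(F)F`, which bonds change, where does the transition state lie, how high is the barrier and where does the step end?

In the reactant, N5 carries a formal positive charge and B7 a formal negative charge, and these two atoms are bonded to each other. B7 also bears two fluorine atoms and an allyl group, attached through C2, with its double bond between C3 and C4. N5 bears the methylene end C9 through a double bond, and a methylene group leading to a carbonyl group with a trifluoromethyl group on it.

The step drawn here, read from left to right, is a transfer of the allyl group from boron to the imine carbon within the adduct of an allylborane with an imine, over a ring of six, giving an aminoborane.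

Comparing the two sides of the drawing, C4-C9 forms and C2-B7 breaks. In the same step C3-C2 rises to a double bond, C4-C3 drops to a single bond and N5-C9 drops to a single bond. Counting along B7, N5, C9, C4, C3 and C2 gives the six atoms of the ring. What the drawing leaves open is how far each change has gone at the saddle point, and what happens to the charge on C9.

By bond order is meant the Wiberg bond order in the IAO basis, by charge the IAO charge, at B3LYP-D3(BJ)/def2-SVP. The optimised saddle point has lengths of 2.13 Å for C4-C9 and 1.86 Å for C2-B7 at the transition state. The breaking bond starts from C2-B7 at 1.63 Å at the reactant end of the path, and the forming bond arrives at C4-C9 at 1.54 Å at the product end of the path. The six atoms of the ring lie there roughly as in the boat form of cyclohexane. Its two reacting bonds show a C4-C9 bond order of 0.43 at the transition state and a C2-B7 bond order of 0.56. The allyl chain shows a C3-C2 bond order of 1.33 and a C4-C3 bond order of 1.48. Around nitrogen the same structure has an N5-C9 bond order of 1.39 and a B7-N5 bond order of 0.86.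

On the scale of the whole path, C4-C9 stands at 42% of its change in bond order, and C2-B7 stands at 35% of its change in bond order. The two forming and breaking bonds have made 39% of their change in bond order on average, and the saddle point is early.

Does C9 take up charge on the way to that point? The calculation has a charge of -0.03 e on C9 at the reactant end of the path and a charge of -0.09 e on C9 at the transition state.

How high is the barrier? What follows is electronic energy with zero-point energy at ωB97M-V/def2-TZVP on geometries from B3LYP-D3(BJ)/def2-SVP in the gas phase, with each barrier counted from the reactant at its lowest located minimum, wherever nothing else is named. The path has a single stage. Level after level on the same structures (the saddle point and the minima on both sides, from B3LYP-D3(BJ)/def2-SVP), the barrier in electronic energy with zero-point energy above the reactant at its lowest located minimum in the gas phase reads 9.8 kcal/mol at B3LYP-D3(BJ)/def2-SVP, 11.6 kcal/mol at B3LYP/6-31G(d), 10.9 kcal/mol at M06-2X/def2-TZVP, 11.9 kcal/mol at ωB97X-D/def2-SVP and 12.3 kcal/mol at ωB97M-V/def2-TZVP.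

Does a continuum medium move that barrier? Going from the gas phase to the SMD (solvation model based on density) continuum model of acetonitrile at B3LYP-D3(BJ)/def2-SVP, in electronic energy, moves the barrier, counted from the reactant at its lowest located minimum, by 0.0 kcal/mol: the two values count as about the same. Going from the gas phase to the SMD (solvation model based on density) continuum model of toluene at B3LYP-D3(BJ)/def2-SVP, in electronic energy, moves the barrier, counted from the reactant at its lowest located minimum, by 0.1 kcal/mol: the two values count as about the same.

Where does the step end? It ends at the aminoborane `C=CCCN(CC(=O)C(F)(F)F)B(F)F`, with a -28.7 kcal/mol reaction energy between the reactant and the product, each at its lowest located minimum, in electronic energy with zero-point energy at ωB97M-V/def2-TZVP//B3LYP-D3(BJ)/def2-SVP in the gas phase.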